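`O=[c:2]1[o:5][n:6][c:1]([CH2:8]c2ccccc2F)[o:4]1>>O=[C:2]=[O:5].Fc1ccccc1[CH2:8][N:6]=[C:1]=[O:4]`

`CCC(=O)[CH2:8][c:1]1[n:6][o:5][c:2](=O)[o:4]1>>CCC(=O)[CH2:8][N:6]=[C:1]=[O:4].O=[C:2]=[O:5]`

One class holds both reactions shown: taken from left to right as drawn, either one is a loss of carbon dioxide from a dioxazolone to an isocyanate (the Lossen type).

On the left-hand side of both the 2-fluorophenyl member and the propanoyl member stands a single molecule with a five-membered ring of two carbons, two oxygens and one nitrogen. The ring runs from C1 through O4, C2, O5 and N6 back to C1; C2 carries a carbonyl oxygen outside the ring, and C1 carries C8. On the right-hand side of both stand two molecules: carbon dioxide, built from C2, O5 and that carbonyl oxygen, and an isocyanate with the chain C8, N6, C1, O4. The right-hand side has one new bond, C8-N6, which forms. Three bonds are gone: C8-C1, N6-O5 and C2-O4 break. C1-O4 rises to a double bond, and O5-C2 rises to a double bond. The one group that is changed stands on C8: a 2-fluorophenyl group in the 2-fluorophenyl member, a propanoyl group in the propanoyl member. C8 is itself an atom whose bonds change, so the group sits on such an atom on both sides; C8 links it to C1 of the ring on the left-hand side and to N6 of the isocyanate on the right-hand side.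

The four reaction energies are computed at B3LYP-D3(BJ)/def2-SVP for the gas phase; a difference of 1.0 kcal/mol or less is too close to call; above that, the lower reaction energy is the more negative or less positive one; structures are not part of the comparison: reactants and products are those of B3LYP-D3(BJ)/def2-SVP, and so are the harmonic frequencies; one definition serves both members: right-hand side less left-hand side, taken between the separate, relaxed molecules of the two sides; in the free energies the temperature is 298.15 K and each molecule is an ideal gas at 1 atm; one molecule ends as two in both reactions: translation and rotation are gained at the cost of vibration, a gain of entropy that the free energy counts and the electronic energy does not.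

In electronic energy the reaction energy of the 2-fluorophenyl member is -39.0 kcal/mol and that of the propanoyl member -41.7 kcal/mol; the difference comes to 2.7 kcal/mol, and the lower value belongs to the propanoyl member.

In free energy the 2-fluorophenyl member shows a reaction energy of -52.9 kcal/mol, the propanoyl member one of -55.4 kcal/mol; the two differ by 2.5 kcal/mol, with the propanoyl member the lower.

On paper, the propanoyl member's reaction forwards and the 2-fluorophenyl member's backwards add up to an exchange, whose energy is the propanoyl member's reaction energy less the 2-fluorophenyl member's.

On going from electronic energy to free energy the reaction energy of the 2-fluorophenyl member shifts by -13.9 kcal/mol, the one of the propanoyl member by -13.7 kcal/mol; that takes the difference from -2.7 kcal/mol to -2.5 kcal/mol: a change of 0.2 kcal/mol.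

For this class the count runs over 269 pairs, which draw on 190 reactions: a reaction energy shifts by 14.1 kcal/mol in the median, a difference by 0.3 kcal/mol (sizes only); eight in ten differences change by 0.6 kcal/mol at most; ranking is possible in electronic energy for 104 pairs: in free energy the ranking comes out the same in 93, opposite in none, too close to call in 11; this pair was itself counted for the class.

If a further pair from the class is to be judged, the difference in free energy can be put equal to the one in electronic energy, a rule that is off by 0.6 kcal/mol or less eight times out of ten; the ranking is kept in 93 of 104 ranked pairs; one reaction energy alone shifts by 14.1 kcal/mol in the median, at least double the 0.3 kcal/mol of a difference; the counts compare one setting with the other and give no verdict on the harmonic treatment.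

For this pair the rule is off by 0.2 kcal/mol, a miss within the 0.6 kcal/mol that covers eight pairs in ten; the propanoyl member stays the lower member, in electronic energy and in free energy.

How often such an estimate holds was counted on some computed cases of the class; for further cases it may hold less often.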